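What comes to mind on seeing `c1(cn(C)nc1)-c1c[n:3]c2ncnc(c2c1)N[C@@H](C)c1c(Cl)ccc(c1Cl)F.c1([CH2:9][Br:7])ccc(F)cc1>>c1(F)ccc([CH2:9][n+:3]2c3c(c(N[C@@H](C)c4c(c(ccc4Cl)F)Cl)ncn3)cc(-c3cn(C)nc3)c2)cc1.[Br-:7]`? The forecaster thought of charge at once: two neutral molecules would have to give a cation and an anion. As drawn, the step is an SN2 attack on an alkyl halide by a pyridine-type ring nitrogen. In the drawing, two bonds change: N3-C9 forms and C9-Br7 breaks. What has to be known, then, is how high the step stands and how long those two bonds are at the transition state.

The forecaster reasoned that the new charges would find help only in their mutual attraction and in polarization of the large framework. It expected a late, charge-separated transition state. Several features should ease the cost. The benzylic carbon C9 should be a good electrophile, and bromide should be a good leaving group. The amino group was thought to push electron density into the fused rings, which should make N3 somewhat more nucleophilic. The large substrate should also stabilize a transition state with ion-pair character. The neighbouring ring nitrogen should add some repulsion toward the incoming carbon, but the forecaster judged that effect mild. The forecaster then guessed one figure for the barrier. It pictured C9-Br7 as strongly stretched, and it pictured N3-C9 as fairly advanced.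

What stands behind the numbers that can test all this? The neural network potential OrbMol v2 provided the structures and energies. Barriers start from the separated molecules, as gas-phase electronic energy, unless noted.

How high is the step? The computation shows a 23.0 kcal/mol barrier. The blind guess of 20.0 kcal/mol for the barrier came out 3.0 kcal/mol too low. The path was traced from a single starting conformer.

How are the three reacting atoms arranged at the transition state? The computed structure shows an angle N3-C9-Br7 of 166° at the saddle point. GFN2-xTB provided the Wiberg bond orders and the charges. How far have the two bonds changed in that structure? It carries an N3-C9 bond order of 0.45 in the transition state, next to a C9-Br7 bond order of 0.34. And where has the charge gone? The substrate has given up charge at the transition state, and the fluorobenzyl bromide has taken up charge at the saddle point.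

That leaves the lengths, and the bond that breaks comes up for inspection now. The reactant side has C9-Br7 of length 1.96 Å at the reactant end of the path, and the saddle point has C9-Br7 at 2.63 Å in the transition structure. The guess of 2.52 Å for C9-Br7 was 0.11 Å too short.

And the bond that forms? The product has an N3-C9 distance of 1.50 Å at the product end, and the transition state has an N3-C9 separation of 1.90 Å at the saddle. The guess of 2.05 Å for N3-C9 lay 0.15 Å too long. The potential mimics ωB97M-V/def2-TZVPD.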